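`CC(=O)[C:9]([CH:3]=[CH2:8])=[CH2:4].c1coc(C[CH:2]=[O:7])c1`

One partner carries an acetyl group on C9, an inner carbon of a four-carbon unit whose two ends are the methylene carbons C4 and C8. C3, the other inner carbon, bears one hydrogen. The acetyl-bearing carbon is thus bonded directly to C4, while C3 separates it from C8. The other partner is an aldehyde: C2 is double-bonded to O7 and carries one hydrogen and a methylene group that links it to a furan ring. The reaction as drawn is `CC(=O)[C:9]([CH:3]=[CH2:8])=[CH2:4].c1coc(C[CH:2]=[O:7])c1>>CC(=O)[C:9]1=[CH:3][CH2:8][C@H:2](Cc2ccco2)[O:7][CH2:4]1`.

As drawn, from left to right, this step is a hetero-Diels-Alder reaction of a diene with a heterodienophile.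

Two bonds form, C8-C2 and C4-O7, and they close a ring of six atoms that contains O7. In the drawing, C2-O7, C8-C3 and C9-C4 each drop to a single bond, and C3-C9 rises to a double bond. The transition state on this path is endo.

The forecaster reasoned that the acetyl group would leave the diene electron-poor. It reasoned that an unactivated aldehyde would be a poor partner for such a diene. The forecaster noted that no acid or other activator would be there to polarise the carbonyl. It concluded that this mismatch would show in the barrier. For the overall energy, the forecaster reasoned that two pi bonds would be traded for two sigma bonds in a six-membered ring. It expected the step to be downhill. The forecaster thought that the strong carbonyl pi bond would make the gain less than in an all-carbon cycloaddition.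

To set a scale, here the level is ωB97M-V/def2-TZVP//B3LYP-D3(BJ)/def2-SVP in the gas phase, energies are told in electronic energy and a barrier is measured from the separated molecules, save where something else is named. The calculation finds a barrier of 17.4 kcal/mol at ωB97M-V/def2-TZVP//B3LYP-D3(BJ)/def2-SVP in the gas phase, in electronic energy, above the separated molecules. The blind forecast of 29.0 kcal/mol for the barrier in electronic energy above the separated molecules at ωB97M-V/def2-TZVP//B3LYP-D3(BJ)/def2-SVP in the gas phase turned out 11.6 kcal/mol too high.

The separated molecules are one possible zero for this count. The two partners also form a complex at the reactant end of the path, and that minimum is a second zero. The count from there yields a barrier of 25.0 kcal/mol at ωB97M-V/def2-TZVP//B3LYP-D3(BJ)/def2-SVP in the gas phase, in electronic energy, above the complex of the two partners. Counted from the complex of the two partners the barrier in electronic energy at B3LYP-D3(BJ)/def2-SVP in the gas phase is 9.2 kcal/mol higher than counted from the separated molecules. One caution: in a basis of this size each partner borrows the other's basis functions once the two are close, which lowers the complex and the transition state by a few kcal/mol against the separated molecules (basis-set superposition).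

The next question concerns the method, with the geometries held fixed and only the energy evaluation changed. Across the levels, the barrier in electronic energy above the separated molecules in the gas phase, always with the saddle point and the minima on both sides as optimised at B3LYP-D3(BJ)/def2-SVP, comes to 11.4 kcal/mol at B3LYP-D3(BJ)/def2-SVP, 10.3 kcal/mol at B3LYP-D3(BJ)/6-31G(d), 9.9 kcal/mol at PBE0-D3(BJ)/def2-SVP, 16.6 kcal/mol at ωB97X-D/6-311+G(d,p) and 17.4 kcal/mol at ωB97M-V/def2-TZVP. Each entry can also be read as a shift from the level of the geometries. From B3LYP-D3(BJ)/def2-SVP to B3LYP-D3(BJ)/6-31G(d)//B3LYP-D3(BJ)/def2-SVP the barrier, counted from the separated molecules, falls by 1.1 kcal/mol; both barriers are in electronic energy in the gas phase. Likewise, from B3LYP-D3(BJ)/def2-SVP to PBE0-D3(BJ)/def2-SVP//B3LYP-D3(BJ)/def2-SVP the barrier, counted from the separated molecules, falls by 1.5 kcal/mol; both barriers are in electronic energy in the gas phase. In the opposite sense, from B3LYP-D3(BJ)/def2-SVP to ωB97X-D/6-311+G(d,p)//B3LYP-D3(BJ)/def2-SVP the barrier, counted from the separated molecules, rises by 5.2 kcal/mol; both barriers are in electronic energy in the gas phase.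

The step leads on to the ring product. The path closes with a reaction energy of -23.3 kcal/mol at ωB97M-V/def2-TZVP//B3LYP-D3(BJ)/def2-SVP in the gas phase, in electronic energy, between the minima at the two ends of the path. The same minima show a reaction energy of -21.9 kcal/mol at B3LYP-D3(BJ)/def2-SVP in the gas phase, in electronic energy, between the minima at the two ends of the path. Beside these stands a reaction energy of -33.2 kcal/mol at ωB97M-V/def2-TZVP//B3LYP-D3(BJ)/def2-SVP in the gas phase, in electronic energy, between the separate, relaxed molecules of the two sides. The blind forecast of -19.0 kcal/mol for the reaction energy in electronic energy between the separate, relaxed molecules of the two sides at ωB97M-V/def2-TZVP//B3LYP-D3(BJ)/def2-SVP in the gas phase turned out 14.2 kcal/mol too high.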